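What the forecaster could see was the drawn reaction, the bonds that change, the level and the medium; what it could not see was any number of the calculation.

The drawn step is `[cH:8]1[cH:3][cH:2][n:4][n:5][cH:7]1.CC(C)[C:1](C)=[CH2:6]>>CC(C)[C@@:1]1(C)[C@@H:7]2[CH:8]=[CH:3][C@@H:2]([N:4]=[N:5]2)[CH2:6]1`.

As drawn, from left to right, this step is a Diels-Alder reaction of an azine with an alkene.

Partner A is `[cH:8]1[cH:3][cH:2][n:4][n:5][cH:7]1`, which bears C2, C3, N4, N5, C7 and C8, and partner B is `[CH2:6]=[C:1](C)C(C)C`, which bears C1 and C6. Two bonds form, C2-C6 and C7-C1. In the ring C2 is bonded to N4 and C7 to N5. C6 is a methylene end, and C1 carries a methyl group and an isopropyl group. In the product N4-N5 and C8-C3 are drawn as double bonds, C1-C6 has dropped from a double to a single bond, and the two nitrogens bridge a new bicyclic frame.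

What barrier should such a ring give? The forecaster reasoned that the two nitrogens would make the ring electron-poor and that the alkyl groups would make the alkene electron-rich. It reasoned that the ring would take electron density from the alkene. The forecaster argued that the ring would have to give up the stabilisation of its own ring system at the transition state, and that this cost would govern the height of the barrier.

Which new bond should be the shorter at the transition state? The forecaster reasoned that the methylene end C6 would be open and accessible. It reasoned that the methyl and isopropyl groups on C1 would push the ring away from that end, and that C1 would be the site best able to carry positive character. The forecaster expected C2-C6 to be the shorter bond and C7-C1 the longer one.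

Where should the transition state stand on the path? The forecaster reasoned that the lost ring stabilisation would weigh against the gain of two sigma bonds for two pi bonds. It concluded that the transition state should be central, neither very early nor very late.

The first question for the calculation is how high the climb goes. Unless something else is named, an energy here is an electronic energy with zero-point energy at ωB97M-V/def2-TZVP on geometries from B3LYP-D3(BJ)/def2-SVP in the gas phase and a barrier is counted from the separated molecules. One figure for the climb is a barrier of 24.4 kcal/mol at B3LYP-D3(BJ)/def2-SVP in the gas phase, in electronic energy, above the separated molecules. The other figure is a barrier of 29.3 kcal/mol at ωB97M-V/def2-TZVP//B3LYP-D3(BJ)/def2-SVP in the gas phase, in electronic energy with zero-point energy, above the separated molecules. The blind forecast of 30.0 kcal/mol for the barrier in electronic energy with zero-point energy above the separated molecules at ωB97M-V/def2-TZVP//B3LYP-D3(BJ)/def2-SVP in the gas phase lies 0.7 kcal/mol over the calculated value and counts as a hit.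

What happens to the energy over the whole step? Across the step the calculation finds a -6.2 kcal/mol reaction energy at ωB97M-V/def2-TZVP//B3LYP-D3(BJ)/def2-SVP in the gas phase, in electronic energy with zero-point energy, between the separate, relaxed molecules of the two sides.

What does the climb cost each partner? The electronic distortion energy of partner A at B3LYP-D3(BJ)/def2-SVP in the gas phase, 27.6 kcal/mol, is larger than that of partner B, 17.6 kcal/mol. The 27.6 kcal/mol of electronic energy to distort partner A, the 17.6 kcal/mol of electronic energy to distort partner B and the electronic interaction energy of -20.8 kcal/mol between them add up to the barrier of 24.4 kcal/mol in electronic energy above the separated molecules at B3LYP-D3(BJ)/def2-SVP in the gas phase.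

What does the saddle point look like? The path runs in one stage. The optimised transition state has a C2-C6 distance of 2.04 Å at the transition state. The forecast of 2.15 Å for C2-C6 is 0.11 Å longer than the calculated value and counts as a hit. At the other new bond the same structure has a C7-C1 distance of 2.24 Å. The forecast of 2.55 Å for C7-C1 is 0.31 Å longer than the calculated value. The product end of the path has a C2-C6 distance of 1.56 Å at the product end of the path and a C7-C1 distance of 1.58 Å.

The next question needs a measure of bonding. By bond order is meant the Wiberg bond order in the IAO basis, by charge the IAO charge, at B3LYP-D3(BJ)/def2-SVP. How far have the bonds come at the transition state? The saddle point holds C2-C6 with a bond order of 0.48 at the transition state and C7-C1 with a bond order of 0.36. In the ring the same structure carries N4-N5 with a bond order of 1.65 and C8-C3 with a bond order of 1.63. C2-C6 has covered 50% of the way to its product bond order, and C7-C1 has covered 39% of the way to its product bond order. On average the two forming bonds stand at 44% of their change in bond order. As for the position of the saddle point on the path, the blind forecast that the transition state would be central holds: the saddle point is central.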